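`CC/[CH:9]=[N+:7](/C)[O-:5].FC[C:3]#[CH:8]`

The question: what happens to the barrier and the transition state of the ring closure between a nitrone and a terminal alkyne when the fluorine on the alkyne's side chain is replaced by a difluoromethyl group?

Both reactions start from the same nitrone, `CC/[CH:9]=[N+:7](/C)[O-:5]`, and in both the alkyne has a terminal carbon C8 and an inner carbon C3 that carries the side chain. The fluoro member is drawn as `CC/[CH:9]=[N+:7](/C)[O-:5].FC[C:3]#[CH:8]>>CC[C@@H:9]1[N:7](C)[O:5][CH:8]=[C:3]1CF`, and the difluoromethyl member as `CC/[CH:9]=[N+:7](/C)[O-:5].FC(F)C[C:3]#[CH:8]>>CC[C@@H:9]1[N:7](C)[O:5][CH:8]=[C:3]1CC(F)F`. In each reaction two bonds form, C9-C3 and O5-C8, C9-N7 drops to a single bond, and C3-C8 drops from a triple to a double bond. The product in both is a five-membered ring holding C9, N7, O5, C8 and C3.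

The one change lies in the side chain. That chain begins with a methylene carbon in both members, and this carbon holds a fluorine in the fluoro member and a difluoromethyl group in the difluoromethyl member. The changed group thus sits on the carbon next to C3, an atom that gains a bond, while the methylene carbon itself gains and loses none.

Three questions are open. Does a change at this position move the barrier? Do the new bonds at C3 and at C8 stand differently at the transition state? Where does each reaction end?

The barrier comes first. Here the level is ωB97M-V/def2-TZVP//B3LYP-D3(BJ)/def2-SVP in the gas phase, energies are told in electronic energy and a barrier is measured from the separated molecules, save where something else is named. For this pair, from the fluoro member to the difluoromethyl member the barrier in electronic energy above the separated molecules at ωB97M-V/def2-TZVP//B3LYP-D3(BJ)/def2-SVP in the gas phase goes up by 3.2 kcal/mol, from 10.7 kcal/mol to 13.9 kcal/mol.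

Now the transition states. Bond orders are Wiberg bond orders in the IAO basis, at B3LYP-D3(BJ)/def2-SVP. The side chain stands on C3. The bond to ask about now is C9-C3, and beside it O5-C8: which of the two has come further in each member? O5-C8 and C9-C3 are about equally far along at the transition state of the fluoro member, and C9-C3 and O5-C8 are about equally far along at the transition state of the difluoromethyl member. Setting the members side by side, the two members are about the same in the mean share of their change in bond order that the two forming bonds have made, the share of its change in bond order that C9-C3 has made, the share of its change in bond order that O5-C8 has made and the synchronicity, all at the transition state. And where on the path do these structures stand? In the calculation, the transition state is early in both members.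

Where does the step end? For the closed rings, the reaction energy in electronic energy between the separate, relaxed molecules of the two sides at ωB97M-V/def2-TZVP//B3LYP-D3(BJ)/def2-SVP in the gas phase for the fluoro member, -51.9 kcal/mol, is lower than that for the difluoromethyl member, -49.8 kcal/mol.

Last, for the method that gave the geometries, the barrier in electronic energy above the separated molecules at B3LYP-D3(BJ)/def2-SVP in the gas phase for the difluoromethyl member, 8.3 kcal/mol, is higher than that for the fluoro member, 5.4 kcal/mol.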